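Which bonds have to change in `O=[C:6]([O:3][CH3:8])[NH:4]O>>O[NH:4][CH3:8].O=[C:6]=[O:3]`? C8-N4 forms, C8-O3 breaks, N4-C6 breaks, and C6-O3 rises to a double bond. Read off the drawing, the methyl carbon C8 leaves O3 and ends up on N4. C6 departs with both its oxygens as `O=C=O`. What remains is `CNO`. At the saddle point the reacting atoms form a ring of four atoms.

What has to be known before a barrier for this step means anything? The origin of the structures, to begin with: the saddle point and the minima on both sides were optimised at B3LYP-D3(BJ)/def2-SVP, and every other level here is a single point on those geometries. Three questions stay open. How high does the saddle point stand? How much energy separates the two ends of the path? And how far does each number differ from one level to another?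

Barriers are counted from the minimum at the reactant end of the path; unless something else is named they are given in electronic energy, in the gas phase, at B3LYP-D3(BJ)/def2-SVP. For the climb itself, the calculation arrives at a barrier of 59.9 kcal/mol in electronic energy above the minimum at the reactant end of the path at B3LYP-D3(BJ)/def2-SVP in the gas phase. The step as a whole comes out with a reaction energy of -16.7 kcal/mol in electronic energy between the minima at the two ends of the path at B3LYP-D3(BJ)/def2-SVP in the gas phase.

Does that barrier belong to the step, or to the level that produced it? Each single point has to be read for itself. Start with the level that keeps the basis set of the geometry's own level. Its barrier is a barrier of 60.6 kcal/mol in electronic energy above the minimum at the reactant end of the path at B3LYP/def2-SVP//B3LYP-D3(BJ)/def2-SVP in the gas phase, and its figure for the step as a whole is a reaction energy of -17.1 kcal/mol in electronic energy between the minima at the two ends of the path at B3LYP/def2-SVP//B3LYP-D3(BJ)/def2-SVP in the gas phase. Set against B3LYP-D3(BJ)/def2-SVP, B3LYP/def2-SVP//B3LYP-D3(BJ)/def2-SVP moves the barrier, counted from the minimum at the reactant end of the path, by 0.7 kcal/mol, which counts as about the same, both in electronic energy in the gas phase.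

Two levels remain. What does the first of them say? Its single point yields a barrier of 68.0 kcal/mol in electronic energy above the minimum at the reactant end of the path at M06-2X/def2-TZVP//B3LYP-D3(BJ)/def2-SVP in the gas phase. For the step as a whole, there stands a reaction energy of -15.0 kcal/mol in electronic energy between the minima at the two ends of the path at M06-2X/def2-TZVP//B3LYP-D3(BJ)/def2-SVP in the gas phase. Set against B3LYP-D3(BJ)/def2-SVP, M06-2X/def2-TZVP//B3LYP-D3(BJ)/def2-SVP raises the barrier, counted from the minimum at the reactant end of the path, by 8.1 kcal/mol, both in electronic energy in the gas phase.

And the last level? Its single point brings a barrier of 63.3 kcal/mol in electronic energy above the minimum at the reactant end of the path at ωB97M-V/def2-TZVP//B3LYP-D3(BJ)/def2-SVP in the gas phase. Beside that barrier stands a reaction energy of -16.6 kcal/mol in electronic energy between the minima at the two ends of the path at ωB97M-V/def2-TZVP//B3LYP-D3(BJ)/def2-SVP in the gas phase. Set against B3LYP-D3(BJ)/def2-SVP, ωB97M-V/def2-TZVP//B3LYP-D3(BJ)/def2-SVP raises the barrier, counted from the minimum at the reactant end of the path, by 3.5 kcal/mol, both in electronic energy in the gas phase.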